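The fluoro member: `C[C@@H:6]1[CH:2]=[C:5](F)[CH2:8][S:7]1(=O)=O>>C/[CH:6]=[CH:2]/[C:5](F)=[CH2:8].O=[S:7]=O`. The methyl member: `C[C:5]1=[CH:2][C@@H:6](C)[S:7](=O)(=O)[CH2:8]1>>C[C:5](/[CH:2]=[CH:6]/C)=[CH2:8].O=[S:7]=O`. Taken from left to right as drawn, the one reaction is a cheletropic loss of sulfur dioxide from a 3-sulfolene to a diene and so is the other.

One group separates the two: the fluoro member has a fluorine atom on C5, and the methyl member has a methyl group there. The left-hand side of each reaction is one molecule, a ring of five atoms, one sulfur and four carbons. In that ring, S7 is bonded to C6 and C8 and bears two oxygen atoms, and a double bond joins C2 and C5. The right-hand side is two molecules, an open-chain diene and sulfur dioxide. In both reactions, C6-S7 and C8-S7 break. C6-C2 rises to a double bond, C5-C8 rises to a double bond, and C2-C5 drops to a single bond. The changed group sits on C5 on each side, on an atom whose bonds change: in the ring, C5 is bonded to C8, an atom bonded to S7; in the diene, C5 is an inner carbon.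

The four numbers rest on the structures optimised at B3LYP-D3(BJ)/def2-SVP; lower means more negative or less positive, and a lower member is named only where the two differ by more than 1.0 kcal/mol; only the level changes; the reaction energies stay electronic and in the gas phase; both reaction energies are defined alike: the difference between the separate, relaxed molecules of the two sides, with the left-hand side subtracted. Taken at B3LYP-D3(BJ)/def2-SVP, the reaction energy is 3.5 kcal/mol in the fluoro member's case and 9.0 kcal/mol in the methyl member's; the fluoro member's reaction energy is the lower of the two, by 5.5 kcal/mol. At ωB97M-V/def2-TZVP, 13.1 kcal/mol is computed as the reaction energy of the fluoro member, 17.9 kcal/mol as that of the methyl member: the fluoro member is lower in reaction energy by 4.8 kcal/mol. The difference, the methyl member's reaction energy less the fluoro member's, is itself a reaction energy: that of a formal exchange, the methyl member's reaction run forwards and the fluoro member's run backwards. The shifts from B3LYP-D3(BJ)/def2-SVP to ωB97M-V/def2-TZVP are +9.6 kcal/mol (the fluoro member) and +8.9 kcal/mol (the methyl member): the difference goes from +5.5 kcal/mol to +4.8 kcal/mol, a change of 0.7 kcal/mol. For this class the count runs over 397 pairs, which draw on 293 reactions: 0.7 kcal/mol is the median size of a difference's change, 9.1 kcal/mol that of a reaction energy's shift; in eight pairs out of ten the change is 1.5 kcal/mol or less; for the 300 pairs that can be ranked at B3LYP-D3(BJ)/def2-SVP, the ranking at ωB97M-V/def2-TZVP is the same in 269, reversed in none and too close to call in 31; this pair is part of that count. Looking ahead to the next pair of this class, the difference at B3LYP-D3(BJ)/def2-SVP is kept as the estimate at ωB97M-V/def2-TZVP, with 1.5 kcal/mol either way covering eight cases out of ten; the lower member stays the lower in 269 of 300 pairs that can be ranked; for a single reaction energy the median shift is 9.1 kcal/mol, two times the difference's 0.7 kcal/mol or more; the 1.5 kcal/mol reflects how the differences scatter, not how accurate either level is. In this pair the difference changes by 0.7 kcal/mol, within the rule's 1.5 kcal/mol; at B3LYP-D3(BJ)/def2-SVP as at ωB97M-V/def2-TZVP, the lower reaction energy belongs to the fluoro member.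

How often such an estimate holds was counted on some computed cases of the class; for further cases it may hold less often.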